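Here is the compound: `Cc1cc(C)n(Cc2c[cH:3][c:1]([C:4]([NH:7][c:9]3c(Cl)cc(Cl)c[cH:2]3)=[O:8])[o:5]2)n1`. Start at the far end, at the pyrazole ring with its pair of methyl groups, which hangs by a ring nitrogen from a methylene linker. That linker runs to the furan ring, whose oxygen is O5. Next to that oxygen sits C1, and C1 carries the carbonyl carbon C4 with its oxygen O8. C4 is bonded to N7, and N7 holds H7 and C9, the ring carbon of a dichlorophenyl group that has a chlorine on one neighbour of C9 and the hydrogen-bearing C2 on the other. What happens here is a rotation about the bond from carbon to nitrogen of an N-aryl amide. The furan stands on one end of C4-N7 and the dichlorophenyl group on the other. The energies and structures come from OrbMol v2, a neural network potential.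

The drawing leaves several things open. Which group keeps the side of O8 at each stage? How far does C4-N7 stretch on the way over, and does N7 stay flat? Does H7 hold on to the furan oxygen O5? Does the dichlorophenyl ring sit still, and does the furan stay in line with the carbonyl? How high is the top?

Now the shape, point by point. The side of O8 is held by C9 before the turn and by H7 after the turn. The torsion angle O8-C4-N7-H7 reads 72° in the transition state, against about 175° before the turn and about 10° after the turn. At the saddle point the dihedral angle O8-C4-N7-C9 comes to -66°; it is about 0° before the turn and about -160° after the turn. At the transition state both groups on N7 lean toward O8, one on each face of the carbonyl plane. C4-N7 moves from 1.37 Å through 1.44 Å in the transition structure to 1.38 Å. The angle sum at N7 moves from 360° through about 345° at the saddle to 359°. The contact H7···O5 is 2.2 Å before the turn, 3.3 Å at the saddle and 3.8 Å after the turn. The group joined through N7-C9 turns as well. The tilt about N7-C9, counted from flat, reads about 25° at the saddle, against about 0° before the turn and about 35° after the turn. The departure from flat about C1-C4 goes from about 5° before the turn to about 5° at the saddle point and to about 20° after the turn. The potential aims to copy ωB97M-V in def2-TZVPD.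

That leaves the energies. Barriers start from the first minimum, in gas-phase electronic energy. The path passes through a saddle point 16.6 kcal/mol above the start. A single starting conformer stands behind the barrier. The end lies 5.1 kcal/mol above the start, and that leaves a barrier of 11.5 kcal/mol for the way back. Only one of the two paths over the top was followed.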